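How high is the barrier of the step `C[C:1](=[O:9])[O:5][CH2:2][CH2:8]c1ccoc1>>C[C:1]([OH:9])=[O:5].c1cc([CH:8]=[CH2:2])co1`, and what does its transition state look like, bond by bond?

The forecaster pictured one concerted thermal elimination through a cyclic arrangement of C1, O9, H8, C8, C2 and O5. In the drawing, C1 is the carbonyl carbon and carries O9 and O5. O5 is joined to C2, and C2 is joined to C8, which bears H8 and the furan ring. H8-O9 forms, and H8-C8 and C2-O5 break. C8-C2 rises to a double bond, O5-C1 rises to a double bond, and C1-O9 drops to a single bond. As drawn, from left to right, this step is an ester pyrolysis (syn elimination of an acid from a carboxylic or carbonic ester).

The forecaster judged such eliminations costly because several bonds would reorganize at once. It reasoned that the furan ring on C8 would conjugate with the developing double bond. The forecaster expected this to lower the barrier relative to a plain ethyl ester. The forecaster judged that effect to be limited for a furan ring. The forecaster assumed the entropy of the cyclic transition state to be roughly neutral relative to the chain reactant. From these thoughts the forecaster inferred one figure for the free-energy barrier. The forecaster expected H8 to sit roughly midway between C8 and O9 and slightly closer to the oxygen. The distances H8-C8 and H8-O9 were guessed on that picture. The forecaster concluded that such a hydrogen and a stretched C2-O5 would place the transition state centrally between reactant and product.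

The energies come next. Barriers are counted from the reactant at its lowest located minimum; unless something else is named they are given in free energy (low modes after Grimme, 1 M), in the gas phase, at ωB97M-V/def2-TZVP//B3LYP-D3(BJ)/def2-SVP. The overall balance of the step is a reaction energy of 1.1 kcal/mol in free energy (low modes after Grimme, 1 M) between the separate, relaxed molecules of the two sides at ωB97M-V/def2-TZVP//B3LYP-D3(BJ)/def2-SVP in the gas phase. The step then faces a barrier of 46.0 kcal/mol in free energy (low modes after Grimme, 1 M) above the reactant at its lowest located minimum at ωB97M-V/def2-TZVP//B3LYP-D3(BJ)/def2-SVP in the gas phase. The blind forecast of 44.0 kcal/mol for the barrier in free energy (low modes after Grimme, 1 M) above the reactant at its lowest located minimum at ωB97M-V/def2-TZVP//B3LYP-D3(BJ)/def2-SVP in the gas phase lies 2.0 kcal/mol under the calculated value and counts as a hit.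

At the saddle point the optimised structure has a single imaginary frequency of 1570i cm-1. Of the stretching of the three forming and breaking bonds in the imaginary mode, H8-C8 makes up 50%, and of the stretching of the three forming and breaking bonds in the imaginary mode, H8-O9 makes up 49%. Of the stretching of the three forming and breaking bonds in the imaginary mode, C2-O5 makes up 1%.

Turning to the bond H8-C8, the calculation has an H8-C8 distance of 1.10 Å at the reactant end of the path and an H8-C8 distance of 1.37 Å at the transition state. The forecast of 1.38 Å for H8-C8 is 0.01 Å longer than the calculated value and counts as a hit. On the oxygen side stands an H8-O9 distance of 1.26 Å. The forecast of 1.27 Å for H8-O9 is 0.01 Å longer than the calculated value and counts as a hit. The same pair of atoms ends with an H8-O9 distance of 0.98 Å at the product end of the path. For the carbon-oxygen bond, the computed structures show a C2-O5 distance of 1.44 Å at the reactant end of the path and a C2-O5 distance of 1.91 Å at the transition state. The atoms H8, C8, C2 and O5 span an angle H8-C8-C2-O5 of 23° at the transition state.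

Now the look of the transition state. The bond orders are of Wiberg's kind, in the IAO basis and the charges are IAO charges, at B3LYP-D3(BJ)/def2-SVP. The saddle point has H8-O9 with a bond order of 0.41 at the transition state, H8-C8 with a bond order of 0.41 and C2-O5 with a bond order of 0.43. The remaining ring bonds stand with C8-C2 with a bond order of 1.32, O5-C1 with a bond order of 1.44 and C1-O9 with a bond order of 1.41. The moving hydrogen carries a charge of 0.15 e on H8 at the reactant end of the path and a charge of 0.29 e on H8 at the transition state. H8-O9 has covered 51% of the way to its product bond order, and H8-C8 has covered 57% of the way to its product bond order. C2-O5 has covered 53% of the way to its product bond order. On average the three forming and breaking bonds stand at 54% of their change in bond order, with a synchronicity of 0.97 at the transition state. The path has a single stage. The blind forecast that the transition state would be central holds: the saddle point is central.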